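Seeing the two structures side by side, the forecaster thought of a ring closure in which both new bonds would be made through one transition state. To fix the names: partner A is `[O-:2][N+:1]#[C:6]Cl`, which bears N1, O2 and C6, and partner B is `[CH2:3]=[C:8](Br)C(=O)OC`, which bears C3 and C8. As drawn, partner A is a linear chain of chlorine, C6, N1 and O2, with the formal positive charge on N1 and the negative one on O2. Partner B is an alkene whose C8 carries both the bromine and the ester group, while C3 is a plain methylene end. In the product `COC(=O)[C@:8]1(Br)[CH2:3][O:2][N:1]=[C:6]1Cl` the atoms C6, N1, O2, C3 and C8 make up a five-membered ring. C6-C8 forms, and O2-C3 forms as well.

The forecaster reasoned that C6 would have a hard approach to C8, since that carbon already bears two substituents and would end up with four. It expected that contact to stay long at the transition state. The forecaster judged the methylene end C3 to be open and short of electrons, so that the oxygen end of the chain should reach it readily. The oxygen-carbon contact was therefore expected to be the shorter of the two.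

On the height of the climb, the forecaster argued that additions of this type should be easy in themselves. It thought that the chlorine would make the one partner hungrier for electrons while the other was judged short of them as well, so that the orbital match should be only middling. The forecaster assumed that bromine and ester on one carbon would add cost and should give scant electronic help. With a strongly energy-releasing ring formation in view, it expected both new bonds still to be long at the top and the ring still open there.

Now to the optimised saddle point, where the reacting atoms form a ring of five atoms and the ester carbonyl group is s-cis to the reacting C8-C3 double bond. The carbon-carbon contact comes first in my reading, and the structure shows a C6-C8 distance of 2.29 Å at the transition state. The forecast of 2.30 Å for C6-C8 came out 0.01 Å too long, which counts as a hit. The other new contact appears with an O2-C3 distance of 2.20 Å. For this oxygen-carbon distance, the forecast of 2.15 Å for O2-C3 came out 0.05 Å too short, which counts as a hit. For scale, the finished ring has a C6-C8 distance of 1.51 Å at the product end of the path and an O2-C3 distance of 1.44 Å.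

Distances say where the atoms are; how much bonding has set in is a separate question. A word on definitions: the charges are IAO charges and the bond orders are of Wiberg's kind, in the IAO basis, at B3LYP-D3(BJ)/def2-SVP. By that count, the bond order of C6-C8 at the transition state, 0.24, and that of O2-C3, 0.27, are about the same. Inside the two partners, the calculation has C6-N1 with a bond order of 2.07 at the transition state and C8-C3 with a bond order of 1.59. As a measure of how far things have come, the two forming bonds have made 26% of their change in bond order on average. Regarding the position of the saddle point along the way, the blind forecast that the transition state would be early holds: the saddle point is early.

What remains is the energy. The convention throughout: energies are given in electronic energy at ωB97X-D/def2-TZVP//B3LYP-D3(BJ)/def2-SVP in the gas phase, unless something else is named, and a barrier is counted from the separated molecules. The ring closure comes with a -49.5 kcal/mol reaction energy in electronic energy between the separate, relaxed molecules of the two sides at ωB97X-D/def2-TZVP//B3LYP-D3(BJ)/def2-SVP in the gas phase. The climb to the saddle point is computed as a 12.4 kcal/mol barrier in electronic energy above the separated molecules at ωB97X-D/def2-TZVP//B3LYP-D3(BJ)/def2-SVP in the gas phase. As to that height, the blind forecast of 14.0 kcal/mol for the barrier in electronic energy above the separated molecules at ωB97X-D/def2-TZVP//B3LYP-D3(BJ)/def2-SVP in the gas phase came out 1.6 kcal/mol too high, which counts as a hit.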